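Which bonds have to be made and broken in `[CH:7]#[N+:3][CH2-:9].C[C:5]#[C:6]c1ccccc1Cl>>C[C:5]1=[C:6](c2ccccc2Cl)[CH2:9][N:3]=[CH:7]1`, and how far can I rely on its barrier?

C7-C5 and C9-C6 are the two bonds to be made, and no bond has to break outright. As drawn, from left to right, this step is a 1,3-dipolar cycloaddition of a nitrile ylide to an alkyne. Take the partners one at a time. The nitrile ylide `[CH:7]#[N+:3][CH2-:9]` is a chain of three heavy atoms: C7 carries one hydrogen and a triple bond to N3, N3 carries the formal positive charge, and C9 is a methylene end with the formal negative charge. The alkyne `C[C:5]#[C:6]c1ccccc1Cl` has its triple bond between C5 and C6. C5 carries a methyl group, and C6 carries a phenyl ring with a chlorine atom ortho to the alkyne. C7, the end with the hydrogen, bonds to C5, and C9 bonds to C6, the carbon with the ring. The product `C[C:5]1=[C:6](c2ccccc2Cl)[CH2:9][N:3]=[CH:7]1` is neutral and has a new five-membered ring of C5, C6, C9, N3 and C7, with a carbon-carbon double bond between C5 and C6 and a double bond from N3 to C7.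

Electronic energies in the gas phase, barriers from the separated molecules; both levels on geometries from B3LYP-D3(BJ)/def2-SVP. Between M06-2X/def2-TZVP and ωB97M-V/def2-TZVP this step's barrier moves by -0.5 kcal/mol: from 9.7 kcal/mol to 9.2 kcal/mol. The class's own record, 143 steps computed alike: a median move of -0.4 kcal/mol, eight of ten from -0.7 kcal/mol to 0.0 kcal/mol: this step lies inside that span. A small median move, -0.4 kcal/mol: the allowance is what to mind; the barrier at ωB97M-V/def2-TZVP of a next step computed alike is estimated by its barrier at M06-2X/def2-TZVP with the class's median added, give or take 0.4 kcal/mol: of the steps counted, eight of ten or more bear that out. Taken as it is, this step's barrier at M06-2X/def2-TZVP misses the one at ωB97M-V/def2-TZVP by 0.5 kcal/mol; once the median is added the distance is 0.1 kcal/mol (the sum: 9.3 kcal/mol): within the allowance. This step is not among the 143 steps counted.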